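In `C[C:7]1(C)C[CH:4]=[C:3](N)[C:9]1=O` a five-membered ring holds every atom that takes part. C7 is a quaternary carbon with two methyl groups, joined on one side to the carbonyl carbon C9 and on the other to a methylene group that leads on to C4. C4 and C3 share the ring's double bond, C3 carries the amino group, and C3 is also bonded to C9. The product `C[C:7]1(C)C[CH:4]1[C:3](N)=[C:9]=O` keeps the two methyl groups on C7 but sets that carbon in a three-membered ring with the methylene carbon and C4, while C3, still bearing the amino group, stands outside the small ring and is tied to C9 in a cumulated unit ending in oxygen. Read against each other, the two drawings require that C7-C9 breaks and C7-C4 forms. In the drawings C3-C4 drops to a single bond and C9-C3 rises to a double bond. At the saddle point the reacting atoms C7, C9, C3 and C4 form a ring of four atoms.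

What would one expect from the structures alone? The forecaster reasoned that the two methyl groups would support C7 once its bond to the carbonyl carbon stretches, so that this bond should lengthen ahead of the other. It reasoned further that the five-membered ring should keep C9 and C4 apart, and it therefore expected the old bond to be essentially gone when the new one begins, a passage in two stages over a single saddle. The forecaster judged the cyclopentenone to be the more stable side, so the transition state was expected to be late. For the barrier, the forecaster reasoned that the cost of cleaving a carbon-carbon single bond should be added to the energy difference between the two sides.

Following the path calls for conventions. For the energies, the level is B3LYP-D3(BJ)/def2-SVP in the gas phase and the energies are given in electronic energy, unless something else is named; a barrier is counted from the minimum at the reactant end of the path. For the bonds, the bond orders are of Wiberg's kind, in the IAO basis.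

The place to begin is the reactant end of the stretch, where the two distances from C7 are what to look at: at 2% of the stretch of the path in which the bonds change the electronic energy at B3LYP-D3(BJ)/def2-SVP in the gas phase is 27.6 kcal/mol above the minimum at the reactant end of the path, with C7-C4 at 2.33 Å (bond order 0.01), C7-C9 at 1.74 Å (0.84). The next thing to watch is how the same two contacts stand at the top of the profile. There, at 62% of that stretch the energy is 87.0 kcal/mol, with C7-C4 at 2.05 Å (bond order 0.49), C7-C9 at 2.38 Å (0.24). This point is the saddle itself, and on its position the blind forecast that the transition state would be late holds: judged by how far the bond changes have come, the transition state is late.

As to the height, the profile has a barrier of 87.0 kcal/mol in electronic energy above the minimum at the reactant end of the path at B3LYP-D3(BJ)/def2-SVP in the gas phase. A single-point energy on the same geometry yields a barrier of 91.3 kcal/mol in electronic energy above the minimum at the reactant end of the path at ωB97M-V/def2-TZVP//B3LYP-D3(BJ)/def2-SVP in the gas phase. Set against these values, the blind forecast of 60.0 kcal/mol for the barrier in electronic energy above the minimum at the reactant end of the path at B3LYP-D3(BJ)/def2-SVP in the gas phase came out 27.0 kcal/mol too low.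

Two questions about the course of the path remain. Regarding its form, the blind forecast that the path would run in two stages does not hold: the path runs in one stage. The forecast that C7-C9 would change before C7-C4 along the path has the numbers leaning in its favour: the bond orders put C7-C9 ahead, though it does not lead by enough on every measure for a firm call.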